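Take the step as drawn, `Fc1ccccc1[C@:8]12O[C@H:4]([CH:7]=[CH:6]1)[C:9](C(F)(F)F)=[C:3]2C(F)(F)F>>Fc1ccccc1-[c:8]1o[cH:4][c:9](C(F)(F)F)[c:3]1C(F)(F)F.[CH:6]#[CH:7]`, and ask which groups sit on the reacting atoms. C8 is a bridgehead carrying a fluorinated phenyl ring, and C4 is a bridgehead carrying a single hydrogen. An oxygen bridges the two. Beside them lie C3 and C9, joined by a double bond, each with a trifluoromethyl group. On the other side lie C6 and C7, joined by a double bond, each with a hydrogen.

As drawn, from left to right, this step is a retro-Diels-Alder loss of an alkyne from a 7-oxanorbornadiene to a furan.

What has to change? Two bonds must break, C8-C6 and C4-C7, and C6 and C7 leave as the alkyne. C8-C3 and C9-C4 gain double-bond character, C6-C7 rises to a triple bond, and C3-C9 drops to a single bond. What stays behind is a five-membered ring of oxygen and four carbons.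

What would you predict from the drawing alone? The forecaster reasoned that forming the furan and opening the bicycle should favour the products. It thought that releasing the alkyne should cost more, and it expected the step to end mildly uphill. The forecaster reasoned that the barrier should be that of the reverse cycloaddition plus this uphill amount. It expected the trifluoromethyl groups to ease the fragmentation only slightly.

How high is the barrier, then? For what comes next, the level is ωB97M-V/def2-TZVP//B3LYP-D3(BJ)/def2-SVP in the gas phase and the energies are given in electronic energy, unless something else is named; a barrier is counted from the reactant at its lowest located minimum. The calculation finds a 41.8 kcal/mol barrier in electronic energy above the reactant at its lowest located minimum at ωB97M-V/def2-TZVP//B3LYP-D3(BJ)/def2-SVP in the gas phase. The blind forecast of 34.0 kcal/mol for the barrier in electronic energy above the reactant at its lowest located minimum at ωB97M-V/def2-TZVP//B3LYP-D3(BJ)/def2-SVP in the gas phase lies 7.8 kcal/mol under the calculated value.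

Now change the kind of energy and keep the saddle point. Zero-point energy is the vibrational energy that a molecule keeps even in its lowest vibrational state. Include it and you reach a 38.7 kcal/mol barrier in electronic energy with zero-point energy above the reactant at its lowest located minimum at ωB97M-V/def2-TZVP//B3LYP-D3(BJ)/def2-SVP in the gas phase. Enthalpy brings a 39.2 kcal/mol barrier in enthalpy above the reactant at its lowest located minimum at ωB97M-V/def2-TZVP//B3LYP-D3(BJ)/def2-SVP in the gas phase. What about free energy? Here you meet a 38.9 kcal/mol barrier in free energy (harmonic, 1 atm) above the reactant at its lowest located minimum at ωB97M-V/def2-TZVP//B3LYP-D3(BJ)/def2-SVP in the gas phase, and then a 38.9 kcal/mol barrier in free energy (harmonic, 1 M) above the reactant at its lowest located minimum at ωB97M-V/def2-TZVP//B3LYP-D3(BJ)/def2-SVP in the gas phase. Treat the low modes separately and you read a 38.5 kcal/mol barrier in free energy (low modes after Grimme, 1 atm) above the reactant at its lowest located minimum at ωB97M-V/def2-TZVP//B3LYP-D3(BJ)/def2-SVP in the gas phase, and then a 38.5 kcal/mol barrier in free energy (low modes after Grimme, 1 M) above the reactant at its lowest located minimum at ωB97M-V/def2-TZVP//B3LYP-D3(BJ)/def2-SVP in the gas phase.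

What happens if you keep the geometries and change the method? The barrier in electronic energy above the reactant at its lowest located minimum in the gas phase, always with the saddle point and the minima on both sides as optimised at B3LYP-D3(BJ)/def2-SVP, comes to 36.7 kcal/mol at B3LYP-D3(BJ)/def2-SVP, 38.0 kcal/mol at B3LYP/6-31G(d), 34.9 kcal/mol at B3LYP-D3(BJ)/def2-TZVP, 40.3 kcal/mol at PBE0-D3(BJ)/def2-TZVP and 41.8 kcal/mol at ωB97M-V/def2-TZVP. Taken one by one, set against B3LYP-D3(BJ)/def2-SVP, B3LYP/6-31G(d)//B3LYP-D3(BJ)/def2-SVP raises the barrier, counted from the reactant at its lowest located minimum, by 1.3 kcal/mol, both in electronic energy in the gas phase. In the same way, set against B3LYP-D3(BJ)/def2-SVP, B3LYP-D3(BJ)/def2-TZVP//B3LYP-D3(BJ)/def2-SVP lowers the barrier, counted from the reactant at its lowest located minimum, by 1.8 kcal/mol, both in electronic energy in the gas phase. And set against B3LYP-D3(BJ)/def2-SVP, PBE0-D3(BJ)/def2-TZVP//B3LYP-D3(BJ)/def2-SVP raises the barrier, counted from the reactant at its lowest located minimum, by 3.6 kcal/mol, both in electronic energy in the gas phase.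

Where does the step lead? The path spans a 9.2 kcal/mol reaction energy in electronic energy between the minima at the two ends of the path at ωB97M-V/def2-TZVP//B3LYP-D3(BJ)/def2-SVP in the gas phase. The geometry's own method shows a 5.7 kcal/mol reaction energy in electronic energy between the minima at the two ends of the path at B3LYP-D3(BJ)/def2-SVP in the gas phase. The free molecules show a 14.7 kcal/mol reaction energy in electronic energy between the separate, relaxed molecules of the two sides at ωB97M-V/def2-TZVP//B3LYP-D3(BJ)/def2-SVP in the gas phase. The blind forecast of 6.0 kcal/mol for the reaction energy in electronic energy between the separate, relaxed molecules of the two sides at ωB97M-V/def2-TZVP//B3LYP-D3(BJ)/def2-SVP in the gas phase lies 8.7 kcal/mol under the calculated value.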